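`CO[C:9](=[CH2:8])[O:4][CH2:3][C:2](c1cccc(C#N)c1)=[CH2:6]`

C9 carries a methoxy group, the ether oxygen O4 and a double bond to the methylene C8. O4 is joined to the methylene C3, and C3 sits on C2. C2 bears an aryl ring with a cyano group and a double bond to the methylene C6. Drawn as a reaction, the step is `CO[C:9](=[CH2:8])[O:4][CH2:3][C:2](c1cccc(C#N)c1)=[CH2:6]>>CO[C:9]([CH2:8][CH2:6][C:2](c1cccc(C#N)c1)=[CH2:3])=[O:4]`.

As drawn, from left to right, this step is a Claisen-type [3,3]-sigmatropic rearrangement of an allyl vinyl or allyl aryl ether, sulfide or amine.

Which bonds change? The new bond C8-C6 forms and O4-C3 breaks. C9-O4 rises to a double bond, C3-C2 rises to a double bond, C8-C9 drops to a single bond and C2-C6 drops to a single bond.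

What would one expect from these structures? The methoxy group on C9 should ease the step by making C8 more nucleophilic. The forecaster reasoned that the aryl group on C2 would ease it a bit further. It thought the remote cyano group would exert only a small inductive pull. It expected the boat arrangement to cost more than the chair through eclipsing and lost orbital overlap.

The forecaster reasoned that the ketene acetal would become an ester. It argued that the new C9-O4 double bond would be far stronger than the lost C8-C9 double bond. It expected the aryl group to stay conjugated with an alkene throughout. It expected a step more exothermic than a plain allyl vinyl ether rearrangement because of the methoxy group on the ester carbonyl.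

How high is the saddle point? Unless something else is named, an energy here is an electronic energy at ωB97M-V/def2-TZVP on geometries from B3LYP-D3(BJ)/def2-SVP in the gas phase, and a barrier is counted from the reactant at its lowest located minimum. At the saddle point the reacting atoms form a ring of six atoms in a boat shape. The calculation finds a 26.0 kcal/mol barrier in electronic energy above the reactant at its lowest located minimum at ωB97M-V/def2-TZVP//B3LYP-D3(BJ)/def2-SVP in the gas phase. The blind forecast of 30.0 kcal/mol for the barrier in electronic energy above the reactant at its lowest located minimum at ωB97M-V/def2-TZVP//B3LYP-D3(BJ)/def2-SVP in the gas phase was 4.0 kcal/mol too high.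

What happens to that height when the bare electronic energy gives way to other kinds of energy? Next comes a 24.5 kcal/mol barrier in electronic energy with zero-point energy above the reactant at its lowest located minimum at ωB97M-V/def2-TZVP//B3LYP-D3(BJ)/def2-SVP in the gas phase. The enthalpy of activation is the heat content of the saddle point minus that of the reactant, with zero-point and thermal energy included in both. That count yields a 24.4 kcal/mol barrier in enthalpy above the reactant at its lowest located minimum at ωB97M-V/def2-TZVP//B3LYP-D3(BJ)/def2-SVP in the gas phase. Free energy brings a 25.3 kcal/mol barrier in free energy (harmonic, 1 atm) above the reactant at its lowest located minimum at ωB97M-V/def2-TZVP//B3LYP-D3(BJ)/def2-SVP in the gas phase. Changing the standard state gives a 25.3 kcal/mol barrier in free energy (harmonic, 1 M) above the reactant at its lowest located minimum at ωB97M-V/def2-TZVP//B3LYP-D3(BJ)/def2-SVP in the gas phase. A separate treatment of the low modes leads to a 24.9 kcal/mol barrier in free energy (low modes after Grimme, 1 atm) above the reactant at its lowest located minimum at ωB97M-V/def2-TZVP//B3LYP-D3(BJ)/def2-SVP in the gas phase, and its partner at the other standard state is a 24.9 kcal/mol barrier in free energy (low modes after Grimme, 1 M) above the reactant at its lowest located minimum at ωB97M-V/def2-TZVP//B3LYP-D3(BJ)/def2-SVP in the gas phase.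

From where is the climb counted? So far the zero has been the reactant at its lowest located minimum. The minimum at the reactant end of the path is a starting point of its own. Counted from it, the step has a 25.5 kcal/mol barrier in electronic energy above the minimum at the reactant end of the path at ωB97M-V/def2-TZVP//B3LYP-D3(BJ)/def2-SVP in the gas phase.

Where does the step lead? The step ends with a reaction energy in electronic energy between the minima at the two ends of the path at ωB97M-V/def2-TZVP//B3LYP-D3(BJ)/def2-SVP in the gas phase that comes to -37.5 kcal/mol. The path also carries a reaction energy in electronic energy between the minima at the two ends of the path at B3LYP-D3(BJ)/def2-SVP in the gas phase that comes to -36.4 kcal/mol. The separate molecules give a reaction energy in electronic energy between the separate, relaxed molecules of the two sides at ωB97M-V/def2-TZVP//B3LYP-D3(BJ)/def2-SVP in the gas phase that comes to -37.0 kcal/mol. The blind forecast of -24.0 kcal/mol for the reaction energy in electronic energy between the separate, relaxed molecules of the two sides at ωB97M-V/def2-TZVP//B3LYP-D3(BJ)/def2-SVP in the gas phase was 13.0 kcal/mol too high.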